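Three bonds are at stake in `C[O:3][C:7]Cc1ccccc1Cl.C[SiH3:6]>>C[O:3][C@H:7](Cc1ccccc1Cl)[SiH2:6]C`: C7-Si6 forms, C7-H6 forms, and Si6-H6 breaks. The step drawn here, read from left to right, is an insertion of a singlet carbene into the Si-H bond of a hydrosilane. On the left, `C[O:3][C:7]Cc1ccccc1Cl` has C7 bonded to two neighbours: O3, which carries a methyl group, and a methylene carbon. That methylene group hangs on a six-membered carbon ring, and the ring has a chlorine on the neighbouring ring carbon. Beside it stands `C[SiH3:6]`, in which Si6 holds a methyl group and three hydrogens, H6 among them. On the right, `C[O:3][C@H:7](Cc1ccccc1Cl)[SiH2:6]C` has four neighbours on C7: O3, H6, Si6 and the methylene carbon. Those four are all different, so C7 is drawn as a stereocentre. Si6 also keeps four neighbours, with C7 in the place of H6. So a single carbon has to take up both a silicon and a hydrogen that start out bonded to each other. The ring and its chlorine are drawn alike on both sides, and so is the methyl group on O3. O3 is drawn on C7 on both sides of the arrow, and the methyl group on Si6 is drawn there on both sides too.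

Two things are open for anyone planning this step: where the transition state sits on the way, and how high it stands. Now for the path itself. What follows is electronic energy at B3LYP-D3(BJ)/def2-SVP in the gas phase wherever nothing else is named, with each barrier counted from the complex of the two partners. Charges are IAO charges and bond orders are Wiberg bond orders in the IAO basis. Look at the three atoms C7, Si6 and H6, and at the distances between them: at 24% of the stretch of the path in which the bonds change the electronic energy at B3LYP-D3(BJ)/def2-SVP in the gas phase is 2.0 kcal/mol above the complex of the two partners, with C7-Si6 at 2.63 Å (bond order 0.17), C7-H6 at 2.25 Å (0.06), Si6-H6 at 1.50 Å (0.87).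

Where does the transition state lie? The transition state comes at 48% of the stretch of the path in which the bonds change. How high does the energy stand there? In the calculation the climb comes out as a barrier of 2.6 kcal/mol in electronic energy above the complex of the two partners at B3LYP-D3(BJ)/def2-SVP in the gas phase. Beside that figure stands a barrier of 2.9 kcal/mol in electronic energy above the complex of the two partners at ωB97M-V/def2-TZVP//B3LYP-D3(BJ)/def2-SVP in the gas phase. How far have the three bonds changed at that saddle point? The three forming and breaking bonds have made 23% of their change in bond order at the transition state, on average: by that measure (under 40% early, over 60% late) it is early; where it lies on the way, in per cent of the stretch, is another measure. The path runs in two stages through a single transition state, with no minimum between them.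

Return to the bonds C7-Si6, C7-H6 and Si6-H6: at 98% of the stretch of the path in which the bonds change the electronic energy at B3LYP-D3(BJ)/def2-SVP in the gas phase is 33.3 kcal/mol below the complex of the two partners, with C7-Si6 at 1.98 Å (bond order 0.82), C7-H6 at 1.15 Å (0.87), Si6-H6 at 2.02 Å (0.05). At 98% of that stretch the path is not yet at its end: the energy there lies 35.2 kcal/mol above the minimum at the product end of the path. The whole step has a reaction energy in electronic energy between the minima at the two ends of the path at B3LYP-D3(BJ)/def2-SVP in the gas phase that comes to -68.5 kcal/mol.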